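`C/[CH:2]=[CH:9]\[CH:7]=[CH2:3].O=[N+]([O-])[CH:8]=[CH2:1]`

Two new bonds have to be made here: C3-C1 forms and C2-C8 forms. Nothing is cut outright. The diene `C/[CH:2]=[CH:9]\[CH:7]=[CH2:3]` carries its methyl group on C2, with C3 as the free methylene end, and the partner `O=[N+]([O-])[CH:8]=[CH2:1]` carries its nitro group on C8, with C1 as its methylene end. The unsubstituted ends join each other, and the two substituted carbons join each other. Along the way C3-C7 drops to a single bond, C9-C2 drops to a single bond, and C1-C8 drops to a single bond, while C7-C9 rises to a double bond. The product `C[C@H]1C=CCC[C@@H]1[N+](=O)[O-]` is a cyclohexene with the methyl and nitro groups on neighbouring carbons.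

At the saddle point the reacting atoms form a ring of six atoms, and the approach is endo.

What I want to know as a chemist is plain. How high is the hill between the two separate molecules and that saddle point? And how far does the answer depend on the level chosen for the energy? The structures of the saddle point and of the minima on both sides were optimised once, and the other levels were then applied to those structures.

A word on conventions: what follows is electronic energy at B3LYP-D3(BJ)/def2-SVP in the gas phase wherever nothing else is named, with each barrier counted from the separated molecules. The geometry's own level comes with a 12.5 kcal/mol barrier in electronic energy above the separated molecules at B3LYP-D3(BJ)/def2-SVP in the gas phase. What does the reaction give back at the end? The answer is a reaction energy in electronic energy between the separate, relaxed molecules of the two sides at B3LYP-D3(BJ)/def2-SVP in the gas phase that comes to -50.1 kcal/mol.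

Next, a second level with the same basis set. Here the calculation finds a 16.7 kcal/mol barrier in electronic energy above the separated molecules at ωB97X-D/def2-SVP//B3LYP-D3(BJ)/def2-SVP in the gas phase. Set against the starting value, going from B3LYP-D3(BJ)/def2-SVP to ωB97X-D/def2-SVP//B3LYP-D3(BJ)/def2-SVP, in electronic energy in the gas phase, raises the barrier, counted from the separated molecules, by 4.2 kcal/mol. For the overall change this level has a reaction energy in electronic energy between the separate, relaxed molecules of the two sides at ωB97X-D/def2-SVP//B3LYP-D3(BJ)/def2-SVP in the gas phase that comes to -57.8 kcal/mol.

Then the third level. It yields a 19.4 kcal/mol barrier in electronic energy above the separated molecules at ωB97M-V/def2-TZVP//B3LYP-D3(BJ)/def2-SVP in the gas phase, along with a reaction energy in electronic energy between the separate, relaxed molecules of the two sides at ωB97M-V/def2-TZVP//B3LYP-D3(BJ)/def2-SVP in the gas phase that comes to -51.5 kcal/mol. Against the geometry's own level, going from B3LYP-D3(BJ)/def2-SVP to ωB97M-V/def2-TZVP//B3LYP-D3(BJ)/def2-SVP, in electronic energy in the gas phase, raises the barrier, counted from the separated molecules, by 6.8 kcal/mol.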